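On seeing `[H]/[N:2]=[CH:8]/C(N)(N)[CH:1](O)[OH:6]` beside `NC(N)([CH2:8][NH2:2])[C:1](O)=[O:6]`, the forecaster thought of two hydrogen shifts inside one molecule. The drawn structures say which bonds are involved. C1-H1 breaks and C8-H1 forms. O6-H6 breaks and N2-H6 forms. C1-O6 rises to a double bond, and C8-N2 drops to a single bond. The reacting atoms form a ring of six.

What has to be known to guess a barrier from this? The forecaster reasoned that the two shifts should help each other. It reasoned that the oxygen, once rid of its proton, would push H1 out toward C8, and that a proton on N2 would make C8 readier to take it. The forecaster expected the product to be strongly favoured. The forecaster judged the shift of H1 between two carbons held by one central carbon to be cramped, and it expected the two amino groups there to give no help. A costly step was therefore expected. For the geometry, the forecaster pictured C1-H1 as stretched but still holding, and it expected H6 to sit roughly between O6 and N2. The forecaster argued that the energy release should pull the saddle point toward the reactant, while the demanding shift of H1 should push it the other way, so that a central position was guessed.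

Where do the hydrogens stand at the saddle point? The calculation gives 1.77 Å for C8-H1 and 1.04 Å for N2-H6 and 1.28 Å for C1-H1 and 1.83 Å for O6-H6 at the transition state.

How far has each bond changed? A definition is needed here: by bond order is meant the Wiberg bond order in the IAO basis, by charge the IAO charge, at B3LYP-D3(BJ)/def2-SVP on the data set's geometries. On the proton's two bonds, O6-H6 has made 88% of its change in bond order at the transition state, and N2-H6 has made 84% of its change in bond order. On the bonds of H1, C1-H1 has made 34% of its change in bond order, and C8-H1 has made 25% of its change in bond order. Over all of them, the four forming and breaking bonds have made 58% of their change in bond order on average. The calculation also gives a synchronicity of 0.67 at the transition state.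

What does H1 carry? The calculation finds H1 with a charge of 0.00 e at the transition state, beside H6 with a charge of 0.29 e.

How high is the saddle point? A convention is needed for that: what follows is electronic energy at B3LYP-D3/TZVP in the gas phase wherever nothing else is named, with each barrier counted from the reactant as the data set optimised it on its own. The energies are the RGD1 data set's own, at B3LYP-D3/TZVP; the set assigned the saddle point to this reaction with a trained classifier and reports no path followed from it at a DFT level; bond orders and charges are ours, at B3LYP-D3(BJ)/def2-SVP on the data set's geometries. The calculation gives a 48.5 kcal/mol barrier in electronic energy at B3LYP-D3/TZVP in the gas phase (above the reactant as the data set optimised it on its own). For the two sides it gives a reaction energy of -22.9 kcal/mol in electronic energy at B3LYP-D3/TZVP in the gas phase (between the molecules of the two sides, each as the data set optimised it on its own). The way back faces a reverse barrier of 71.4 kcal/mol in electronic energy at B3LYP-D3/TZVP in the gas phase (above the product as the data set optimised it on its own).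

Now the guesses, one at a time. On the height: the blind forecast of 45.0 kcal/mol for the barrier in electronic energy at B3LYP-D3/TZVP in the gas phase (above the reactant as the data set optimised it on its own) came out 3.5 kcal/mol too low. On the carbon-hydrogen bond that breaks: the blind forecast of 1.35 Å for C1-H1 at the transition state came out 0.07 Å too long, which counts as a hit. On the proton's new bond: the forecast of 1.25 Å for N2-H6 came out 0.21 Å too long. On the position of the saddle point: the blind forecast that the transition state would be central holds: the saddle point is central.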